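`CC[C:5]#[N+:3][CH2-:6].C[C:4]#[C:8]c1cccc(F)c1`

Two bonds have to be made in this step, C5-C8 and C6-C4, and no bond is drawn as broken: `CC[C:5]#[N+:3][CH2-:6].C[C:4]#[C:8]c1cccc(F)c1>>CC[C:5]1=[N:3][CH2:6][C:4](C)=[C:8]1c1cccc(F)c1`. The step drawn here, read from left to right, is a 1,3-dipolar cycloaddition of a nitrile ylide to an alkyne.

The nitrile ylide `[CH2-:6][N+:3]#[C:5]CC` is a chain of C5, N3 and C6. C5 carries the ethyl group and is joined to N3 by a triple bond, N3 bears the formal positive charge, and C6 is a methylene end with the formal negative charge. The alkyne `C[C:4]#[C:8]c1cccc(F)c1` has its triple bond between C4 and C8; C4 bears the methyl group and C8 the fluorophenyl ring. The alkyne has different groups at its two ends, so the labels matter: C5 meets C8 and C6 meets C4. Each new bond joins one end of the chain to one end of the alkyne, and N3 takes part in neither.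

The product `CC[C:5]1=[N:3][CH2:6][C:4](C)=[C:8]1c1cccc(F)c1` contains a five-membered ring. Read around that ring, the atoms run C5, N3, C6, C4, C8. The chain supplies C5, N3 and C6, and the alkyne supplies C4 and C8. The ethyl group stays on C5, the methyl group on C4 and the fluorophenyl ring on C8, while C6 keeps its two hydrogens. C8-C4, a triple bond in the alkyne, is a double bond in the ring, and C5 is doubly bonded to N3. Neither N3 nor C6 carries a formal charge in the drawn product.

Two conventions apply to everything along the path. Unless something else is named, an energy here is an electronic energy at B3LYP-D3(BJ)/def2-SVP in the gas phase, and a barrier is counted from the complex of the two partners. Bond orders are Wiberg bond orders in the IAO basis. Along the path the bonds change in one stage.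

What distances separate C5 from C8 and C6 from C4 on the climb? The point at 24% of the stretch of the path in which the bonds change has an electronic energy at B3LYP-D3(BJ)/def2-SVP in the gas phase of 12.3 kcal/mol above the complex of the two partners, with 2.50 Å for C5-C8 (bond order 0.14), 2.52 Å for C6-C4 (0.19).

Where does the transition state lie? 27% of the stretch of the path in which the bonds change lies before the transition state. Judged by how far the bond changes have come at the transition state, 18% on average (under 40% early, over 60% late), the transition state is early; the per cent of the stretch says where it lies on the way, which is another measure.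

How high does it stand above the complex of the two partners? The calculation gives a 12.4 kcal/mol barrier at B3LYP-D3(BJ)/def2-SVP in the gas phase, in electronic energy, above the complex of the two partners. Beside it stands a 13.7 kcal/mol barrier at ωB97M-V/def2-TZVP//B3LYP-D3(BJ)/def2-SVP in the gas phase, in electronic energy, above the complex of the two partners.

And what do C5-C8 and C6-C4 look like once the path has passed its summit? The point at 76% of the stretch of the path in which the bonds change has an electronic energy at B3LYP-D3(BJ)/def2-SVP in the gas phase of 31.1 kcal/mol below the complex of the two partners, with 1.97 Å for C5-C8 (bond order 0.74), 1.72 Å for C6-C4 (0.88).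

At 76% of that stretch the path is not yet at its end: the energy there lies 52.4 kcal/mol above the minimum at the product end of the path. The step as drawn has a reaction energy of -83.5 kcal/mol at B3LYP-D3(BJ)/def2-SVP in the gas phase, in electronic energy, between the minima at the two ends of the path.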